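`C[C:6]#[N+:3][N-:8]/[CH:9]=[N:7]/c1cccc(C#N)c1`

In the drawing a methyl group sits on C6, a phenyl ring with a cyano group in the meta position sits on N7, and one hydrogen sits on C9: `C[C:6]#[N+:3][N-:8]/[CH:9]=[N:7]/c1cccc(C#N)c1>>C[c:6]1[n:3][n:8][cH:9][n:7]1-c1cccc(C#N)c1`. The step drawn here, read from left to right, is a ring closure of an N-imidoyl nitrile imine to a 4H-1,2,4-triazole.

The molecule on the left is an open chain, and its reacting atoms run in the sequence C6, N3, N8, C9, N7. C6 is triply bonded to N3, N3 carries a formal plus charge, and N8 carries a formal minus charge. C9 is doubly bonded to N7. The molecule on the right is a neutral five-membered ring built from those same five atoms, three nitrogens and two carbons. The two ends of the chain meet, and C6-N7 is the new bond. One bond forms, and no bond breaks outright. With the double bonds of the ring drawn in fixed positions, C6-N3 is a double bond where the left side has a triple bond, N8-C9 rises to a double bond, and C9-N7 drops to a single bond. The formal charges on N3 and N8 are gone on the right side. C6 goes from two bonded neighbours to three, and so does N7. The methyl group and the cyanophenyl ring now stand on adjacent ring atoms.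

Throughout this class one molecule becomes another; the two reaction energies told here are taken between the reactant and the product, each at its lowest located minimum, as the product side's energy less the reactant side's; geometries, harmonic frequencies and energies are all computed at B3LYP-D3(BJ)/def2-SVP in the gas phase. In electronic energy the reaction energy is -45.9 kcal/mol, with zero-point energy -43.7 kcal/mol: this step's correction comes to +2.2 kcal/mol. The correction is a change in zero-point energy, the energy that every vibration keeps even at absolute zero: no molecule is gained or lost here, so the correction reflects stiffer or softer vibrations, not more or fewer of them. Over 17,607 computed steps of every class in which one molecule becomes another (up to 26 non-hydrogen atoms), the corrections have their median at 0.0 kcal/mol; -0.9 kcal/mol to +1.9 kcal/mol holds four in five; a step of an unknown class can go by the rule by the count of molecules: its electronic reaction energy alone, with a margin of 1.9 kcal/mol. In this class by itself 65 steps are counted: a median correction of +2.4 kcal/mol, with four in five from +2.1 kcal/mol to +2.7 kcal/mol; the step told here stands inside that range. With the class known, add 2.4 kcal/mol to a further step's electronic reaction energy to get the one with zero-point energy, with a margin of 0.3 kcal/mol (how far that range reaches from its median: at least four in five of the counted steps stay within that margin); both margins are on the correction between the two kinds of energy, neither on the level's own error. Worked on this step, the rule by the count of molecules keeps -45.9 kcal/mol; the calculation has -43.7 kcal/mol; the two lie 2.2 kcal/mol apart, outside the count's margin of 1.9 kcal/mol. With the class known, -45.9 kcal/mol plus 2.4 kcal/mol comes to -43.5 kcal/mol, which leaves 0.2 kcal/mol to the computed -43.7 kcal/mol, inside the class's margin of 0.3 kcal/mol; on this step the class's rule is the closer of the two. On the same geometries the more reliable ωB97M-V/def2-TZVP gives this step an electronic reaction energy of -53.5 kcal/mol.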